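The bonds at stake in `C[c:5]1[n:8][n:7][n:9](-c2c(F)c(F)c(F)c(F)c2F)[n:3]1>>C[C:5]#[N+:3][N-:9]c1c(F)c(F)c(F)c(F)c1F.[N:8]#[N:7]` are four, and all of them lie in the ring of the reactant. C5-N8 and N9-N7 break. C5-N3 rises to a triple bond, and N7-N8 rises to a triple bond. No bond forms between atoms that start apart.

The reactant, `C[c:5]1[n:8][n:7][n:9](-c2c(F)c(F)c(F)c(F)c2F)[n:3]1`, is a tetrazole: a five-membered ring of one carbon and four nitrogens. Read round the ring, the atoms run C5, N8, N7, N9, N3 and back to C5. C5 carries the methyl group, and N9 carries the pentafluorophenyl group, a six-membered carbon ring with fluorine on five of its carbons and its sixth carbon bonded to N9. The remaining three ring atoms, N8, N7 and N3, bear no substituent. The reactant carries no formal charge on any atom.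

Now the cuts. Breaking C5-N8 and N9-N7 divides the ring into two fragments. One fragment holds N7 and N8, neighbours in the ring, and nothing else. It leaves as dinitrogen, `N#N`, a neutral molecule with a triple bond between the two atoms. The other fragment is the open chain C5, N3, N9, which keeps the methyl group at one end and the pentafluorophenyl group at the other: `C[C:5]#[N+:3][N-:9]c1c(F)c(F)c(F)c(F)c1F`. N3 stays bonded to both its ring neighbours, C5 and N9. As drawn, this chain is a nitrile imine, with a formal positive charge on N3 and a formal negative charge on N9. One neutral ring yields two molecules, and one of them bears separated formal charges. How high is the saddle point between this ring and these two products?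

No structure was relaxed in a solvent: each number there rests on single points at the gas-phase geometries and is set against the gas phase; energies are electronic, at B3LYP-D3(BJ)/def2-SVP, the barrier counted from the minimum at the reactant end of the path; 0.5 kcal/mol or less counts as about the same. The calculation finds for the fragmentation a barrier of 32.5 kcal/mol in the gas phase. In the conductor-like model acetonitrile raises the barrier by 1.5 kcal/mol and toluene raises it by 0.9 kcal/mol. In SMD acetonitrile raises the barrier by 2.2 kcal/mol and toluene raises it by 1.2 kcal/mol. Between the conductor-like model and SMD the barrier differs most for acetonitrile: by 0.7 kcal/mol, SMD's being the higher. The charges are IAO charges. The labelled atoms are the ring atoms as drawn, C5, N8, N7, N9 and N3; C5-N8 and N9-N7 break at them, and C5-N3 and N7-N8 rise to triple bonds. Signs aside, the labelled atoms bear 0.44 e less charge at the transition state than at the reactant end of the path. Take 100 steps computed alike whose labelled atoms bear over 0.10 e less charge, signs aside, at the transition state: acetonitrile in the conductor-like model lowers the barrier in 31 of them, leaves it about the same in 36 and raises it in 33; this step is among the 33 with the higher barrier; in SMD acetonitrile raises this step's barrier.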